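`C[C:10]1=[CH:8]CCC1=O.C[C:3](=[O:1])[O:5][OH:2]>>C[C@@:10]12C(=O)CC[C@@H:8]1[O:2]2.C[C:3]([OH:1])=[O:5]`

`N#C[C:10]1=[CH:8]CCC1=O.C[C:3](=[O:1])[O:5][OH:2]>>N#C[C@:10]12C(=O)CC[C@H:8]1[O:2]2.C[C:3]([OH:1])=[O:5]`

The two reactions shown share their class: either one, taken from left to right as drawn, is an epoxidation of an alkene by a peracid (the Prilezhaev reaction).

The single change between the two structures is the group on C10: the methyl member carries a methyl group there, the cyano member a cyano group. On the left-hand side of each reaction stand two molecules: a five-membered ring ketone with a double bond in the ring, and peracetic acid. C10 and C8 are the two carbons of that double bond, and C10 is the one joined to the ketone carbon. In the peracid, C3 holds a double bond to O1 and a single bond to O5, O5 is joined to O2, and O2 carries H2. On the right-hand side stand an epoxide, its three-membered ring of two carbons and one oxygen fused onto the five-membered ring, and acetic acid. The bond changes are the same for both members. New on the right are C10-O2 and C8-O2, which close the epoxide, and H2-O1. O2-H2 and O2-O5 are lost. C10-C8 drops to a single bond, C3-O1 drops to a single bond, and O5-C3 rises to a double bond. The changed group stands directly on C10, an atom whose bonds change, on both sides of the reaction, and next to C8.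

Neither the kind of energy nor the medium changes: each number is an electronic reaction energy in the gas phase; a difference of 1.0 kcal/mol or less is too close to call; above that, the lower reaction energy is the more negative or less positive one; both reaction energies are defined alike: the difference between the separate, relaxed molecules of the two sides, with the left-hand side subtracted; reactants and products keep the structures optimised at B3LYP-D3(BJ)/def2-SVP, at whichever level their energy is computed.

The methyl member has a reaction energy of -49.3 kcal/mol at M06-2X/def2-TZVP, the cyano member one of -44.1 kcal/mol; the two differ by 5.2 kcal/mol, with the methyl member the lower.

At ωB97M-V/def2-TZVP the methyl member shows a reaction energy of -46.6 kcal/mol, the cyano member one of -41.5 kcal/mol; the methyl member's reaction energy is the lower of the two, by 5.1 kcal/mol.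

The difference, the cyano member's reaction energy less the methyl member's, is what a formal exchange would cost or give: the cyano member's reaction forwards together with the methyl member's backwards.

The methyl member's reaction energy shifts by +2.7 kcal/mol between M06-2X/def2-TZVP and ωB97M-V/def2-TZVP; the cyano member's shifts by +2.6 kcal/mol; the difference between the two changes by 0.1 kcal/mol, from +5.2 kcal/mol to +5.1 kcal/mol.

In this class, where 570 pairs of 412 reactions are counted, by size, reaction energies shift by 3.1 kcal/mol in the median and differences change by 0.1 kcal/mol; eight in ten differences change by no more than 0.4 kcal/mol; 315 pairs can be ranked at M06-2X/def2-TZVP, and at ωB97M-V/def2-TZVP the ranking is unchanged in 292, reversed in none and lost, as too close, in 23; this pair is part of that count.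

Given a further pair from this class, the difference at M06-2X/def2-TZVP is kept as the estimate at ωB97M-V/def2-TZVP, with 0.4 kcal/mol either way covering eight cases out of ten; of the 315 ranked pairs the ranking survives in 292; the 0.1 kcal/mol of a difference compares with 3.1 kcal/mol for a reaction energy on its own: at least double; whether either level is right in itself, these counts do not say.

Carried over unchanged, this pair's difference would be off by 0.1 kcal/mol, within the 0.4 kcal/mol allowed; at M06-2X/def2-TZVP as at ωB97M-V/def2-TZVP, the lower reaction energy belongs to the methyl member.

How often such an estimate holds was counted on some computed cases of the class; for further cases it may hold less often.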